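Question: for the step `[H]/N=[C:6](/[C:2](C)=O)[CH:5]=[C:3](C)C>>C[C:2](=O)[C:3](C)(C)[CH:5]=[C:6]=N`, how high is the barrier, how long are the two changing bonds at the saddle point, and where along the change does the transition state stand?

The forecaster pictured the step, on seeing the structures, as an acetyl group wandering along a chain of three carbons. The drawn structures say as much. In the reactant `[H]/N=[C:6](\[CH:5]=[C:3](C)C)[C:2](C)=O` the acetyl carbon C2 is bonded to the imine carbon C6. In the product `C[C:2](=O)[C:3](C)(C)[CH:5]=[C:6]=N` it is bonded to C3, the carbon that carries two methyl groups. C2-C6 breaks and C2-C3 forms, and the reacting atoms C2, C6, C5 and C3 make up a ring of four atoms at the transition state.

The forecaster reasoned that a shift of this kind gets no great help from orbital symmetry, and it thought that the migrating carbon would have to lean on its carbonyl group to take up electron density. The two methyl groups on C3 were expected to add to the barrier, since the receiving carbon should end up quaternary, and they were expected to keep the new contact long. The forecaster argued that the product gives up a conjugated arrangement for a cumulated one, so that the step should cost energy. From that it inferred that the transition state would be late. The breaking bond was expected to be stretched past a normal single bond, and the forming bond was expected to be a little longer still.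

Now the calculation, geometry first. At its start the bond that is given up appears as C2-C6 measuring 1.53 Å at the reactant end of the path, and at the saddle point the optimised structure has C2-C6 measuring 2.05 Å at the transition state. On this distance, the forecast of 2.00 Å for C2-C6 was 0.05 Å too short, which counts as a hit. The new bond is found as C2-C3 measuring 2.12 Å, and at the end of its way as C2-C3 measuring 1.55 Å at the product end of the path. The blind forecast of 2.10 Å for C2-C3 at the transition state was 0.02 Å too short, which counts as a hit.

The energy comes next, and a convention is needed for it: unless something else is named, an energy here is an electronic energy at ωB97M-V/def2-TZVP on geometries from B3LYP-D3(BJ)/def2-SVP in the gas phase, and a barrier is counted from the minimum at the reactant end of the path. The calculation gives a reaction energy of 8.5 kcal/mol in electronic energy between the minima at the two ends of the path at ωB97M-V/def2-TZVP//B3LYP-D3(BJ)/def2-SVP in the gas phase. For the climb to the saddle point it finds a barrier in electronic energy above the minimum at the reactant end of the path at ωB97M-V/def2-TZVP//B3LYP-D3(BJ)/def2-SVP in the gas phase that comes to 80.5 kcal/mol. As to this height, the blind forecast of 47.0 kcal/mol for the barrier in electronic energy above the minimum at the reactant end of the path at ωB97M-V/def2-TZVP//B3LYP-D3(BJ)/def2-SVP in the gas phase was 33.5 kcal/mol too low.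

What remains is how far the bonds have changed at the saddle point. A word on terms: by bond order is meant the Wiberg bond order in the IAO basis, by charge the IAO charge, at B3LYP-D3(BJ)/def2-SVP. The two bonds to the acetyl carbon appear as C2-C6 with a bond order of 0.33 at the transition state and C2-C3 with a bond order of 0.34. Counted as progress, C2-C6 has covered 66% of the way to its product bond order, while C2-C3 has covered 37% of the way to its product bond order. In the chain itself the computed structure shows C6-C5 with a bond order of 1.25 and C3-C5 with a bond order of 1.22. On average the two forming and breaking bonds stand at 51% of their change in bond order. Regarding the place of the saddle point along the change, the blind forecast that the transition state would be late does not hold: this is a central transition state.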